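Which groups sit on and next to the reacting atoms? In `C[C:1]1=[CH:4][CH:5]=[C:9](C2OCCO2)[CH2:7][S:3](=O)(=O)[CH2:2]1`, S3 carries two oxygens by double bonds and has two ring neighbours, C2 and C7, each a methylene carbon. Next to C2 stands C1, which bears a methyl group. Next to C7 stands C9, which bears a ring substituent. That substituent is a five-membered ring of three carbons and two oxygens, attached through the carbon between the two oxygens. C4 and C5, each with one hydrogen, complete the path from C1 to C9.

What does the drawing make of this molecule? With labels, the step is `C[C:1]1=[CH:4][CH:5]=[C:9](C2OCCO2)[CH2:7][S:3](=O)(=O)[CH2:2]1>>C[C:1](/[CH:4]=[CH:5]\[C:9](C1OCCO1)=[CH2:7])=[CH2:2].O=[S:3]=O`. The step drawn here, read from left to right, is a cheletropic loss of sulfur dioxide from a 2,7-dihydrothiepine 1,1-dioxide to a hexa-1,3,5-triene whose middle double bond is cis along the chain.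

Which bonds are gone on the product side? C7-S3 breaks, and C2-S3 breaks. S3 leaves with both its oxygens as `O=[S:3]=O`, sulfur dioxide. The seven-membered ring of the reactant is open in the product.

What becomes of the carbon-carbon bonds? C4-C1 drops to a single bond, and C9-C5 drops to a single bond. C1-C2 rises to a double bond, C5-C4 rises to a double bond, and C7-C9 rises to a double bond.

What is the carbon product? It is `C[C:1](/[CH:4]=[CH:5]\[C:9](C1OCCO1)=[CH2:7])=[CH2:2]`, an open chain of six carbons that runs C2, C1, C4, C5, C9, C7, with a methylene end at C2 and another at C7.

One set of geometries, optimised at B3LYP-D3(BJ)/def2-SVP, serves both levels; electronic energies in the gas phase are used throughout; each reaction energy is taken between the separate, relaxed molecules of the two sides. This step's reaction energy reads 22.7 kcal/mol at B3LYP-D3(BJ)/def2-SVP and 24.4 kcal/mol at B3LYP-D3(BJ)/def2-TZVP: the reaction energy shifts by +1.7 kcal/mol. Among the 137 steps counted for this class, the shift has a median of +3.2 kcal/mol, eight of ten from +1.7 kcal/mol to +3.9 kcal/mol; this step is among those counted and lies at the lower end of that span. On a further step of the class, its reaction energy at B3LYP-D3(BJ)/def2-SVP plus 3.2 kcal/mol stands for the one at B3LYP-D3(BJ)/def2-TZVP, give or take 1.5 kcal/mol, that span's farthest reach from its median; such a margin covers the move from one level to the other and says nothing of the error left at the second. For this step the rule yields 22.7 kcal/mol plus 3.2 kcal/mol, that is 25.9 kcal/mol; the calculation at B3LYP-D3(BJ)/def2-TZVP has 24.4 kcal/mol, 1.5 kcal/mol away, inside the margin.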